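In `C=[N:3][CH2:4][O:6][CH2:5]C>>[O:6]=[CH2:4].C=[N:3][CH2:5]C`, N3 carries a methylidene group through a double bond, C4 is a methylene group between N3 and O6, O6 is an ether oxygen, and C5 is a methylene group bearing a methyl group. What changes in this step is this: a carbon-nitrogen bond forms, a carbon-nitrogen bond breaks, a carbon-oxygen bond breaks and a carbon-oxygen single bond becomes a double bond; the class of this step holds steps that start from one molecule, taken from two public data sets and computed anew, that share one pattern of such changes with it. Membership goes by the changing bonds and by which of them share an atom, not by what else the molecule bears; the largest member has 10 non-hydrogen atoms. The reactant is a single open-chain molecule, an imine of formaldehyde with an ethoxymethyl group on nitrogen. Its chain runs from the methylidene carbon through N3, C4 and O6 to C5, and the ethyl group on O6 consists of C5 and its methyl group. C4 and C5 each carry two hydrogens, and neither N3 nor O6 carries a hydrogen. Two bonds of this chain break: C4-N3 and C5-O6. At the saddle point, N3, C4, O6 and C5 form a ring of four atoms. The step ends with two molecules. In one, the new C5-N3 bond places the ethyl group on N3, which now bears that group and the methylidene group in a new imine. In the other, C4-O6 rises to a double bond and gives formaldehyde, with C4 bearing two hydrogens and O6 bearing nothing further. The geometries come from B3LYP-D3(BJ)/def2-SVP; the barriers, electronic energies in the gas phase, count from the minimum at the reactant end of the path. From M06-2X/def2-TZVP to ωB97M-V/def2-TZVP this step's barrier goes from 78.8 kcal/mol to 75.7 kcal/mol: by -3.1 kcal/mol. That move has a median of -2.5 kcal/mol in its class (128 steps computed alike) and runs from -3.8 kcal/mol to -1.5 kcal/mol in eight of ten: this step lies inside that span. The barrier at M06-2X/def2-TZVP with the class's median added came within 1.3 kcal/mol of the barrier at ωB97M-V/def2-TZVP in eight of ten or more of these steps: allow for as much on a next step of the class. This step's own two misses: 3.1 kcal/mol with nothing added, 0.6 kcal/mol with the median added (76.3 kcal/mol against 75.7 kcal/mol); the second is within the allowance. The 128 steps counted include this step.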